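`[H]/N=[C:9](\C)[N+:3](N)(N)[O-:5]`

Two amino groups sit on N3, and a methyl group and an imine nitrogen bearing one hydrogen sit on C9, in the step `[H]/N=[C:9](\C)[N+:3](N)(N)[O-:5]>>[H]/N=[C:9](\C)[O:5][N:3](N)N`. This step is classed by the bonds that change in it: a carbon-oxygen bond forms and a carbon-nitrogen bond breaks; the other members are steps that start from one molecule, taken from a public data set and computed anew, that share this pattern. The sorting looks at the changing bonds and at which of them share an atom, at nothing beyond in the molecule; the members hold up to 10 non-hydrogen atoms. The reactant `[H]/N=[C:9](\C)[N+:3](N)(N)[O-:5]` is overall neutral and carries separated formal charges: N3, bonded to C9, O5 and both amino nitrogens, has a positive formal charge, and O5, bonded to N3 alone, has a negative formal charge. C9 has three neighbours, one of them joined by the double bond to the imine nitrogen, and its single bond to N3 is the one that this carbon gives up. O5 and C9 share N3 as a neighbour and have no bond between them in the reactant. C9-O5 forms and N3-C9 breaks in the same step, and at the saddle point C9, N3 and O5 form a ring of three atoms. The formal charges are gone in the product `[H]/N=[C:9](\C)[O:5][N:3](N)N`, whose new bond is C9-O5: O5 now has two bonds and bridges C9 and N3, C9 bears O5 in place of N3, and N3 is a neutral nitrogen with three single bonds. Geometries from B3LYP-D3(BJ)/def2-SVP; on them electronic energies in the gas phase, barriers from the minimum at the reactant end of the path. From M06-2X/def2-TZVP to ωB97M-V/def2-TZVP this step's barrier goes from 22.8 kcal/mol to 23.4 kcal/mol: by +0.6 kcal/mol. Of its class 145 steps are computed alike: for them that move has a median of -2.1 kcal/mol, and eight of ten lie between -3.2 kcal/mol and +0.1 kcal/mol: this step lies over the upper end of that span. A median move of -2.1 kcal/mol is less than the scatter around it: the allowance counts for more than the median; the barrier at ωB97M-V/def2-TZVP of a next step computed alike is estimated by its barrier at M06-2X/def2-TZVP with the class's median added, give or take 2.2 kcal/mol: in the class itself that held for eight of ten or more of the steps. Taken as it is, this step's barrier at M06-2X/def2-TZVP misses the one at ωB97M-V/def2-TZVP by 0.6 kcal/mol; adding the median gives 20.7 kcal/mol and leaves 2.7 kcal/mol: outside the allowance; for this one step adding the median widens the miss. This step is itself among the 145 steps counted.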